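`CC(C)[N+:2](=[CH2:1])[C-:5](C#N)[C:3](C(F)(F)F)=[O:7]`

What does replacing the propyl group on C3 by a trifluoromethyl group do to the barrier of this ring closure? The trifluoromethyl member is drawn as `CC(C)[N+:2](=[CH2:1])[C-:5](C#N)[C:3](C(F)(F)F)=[O:7]>>CC(C)[N:2]1[CH2:1][O:7][C:3](C(F)(F)F)=[C:5]1C#N`, and the propyl member as `CCC[C:3]([C-:5](C#N)[N+:2](C(C)C)=[CH2:1])=[O:7]>>CCC[C:3]1=[C:5](C#N)[N:2](C(C)C)[CH2:1][O:7]1`. Read the two reactants side by side. In each, N2 holds a double bond to the methylene carbon C1 and a single bond to C5. C5 bears the cyano group and is joined to the carbonyl carbon C3, whose oxygen is O7. The methylene end and the carbonyl oxygen are the two atoms that meet: C1-O7 forms and closes the ring. In the same step, as drawn, N2-C1 drops to a single bond, C3-O7 drops to a single bond, and C5-C3 rises to a double bond. The varied group stands on C3, directly next to O7, one of the two atoms of the new bond. C3 itself forms no new bond to a further atom, yet both of its bonds within the reacting frame change in the drawing.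

Three things are open. How high is the barrier in each member? What does the new bond look like at each transition state? Where does each reaction end?

Unless something else is named, barriers are counted from the reactant at its lowest located minimum and given in electronic energy, in the gas phase, at ωB97M-V/def2-TZVP//B3LYP-D3(BJ)/def2-SVP. For the barrier, going from the propyl member to the trifluoromethyl member raises the barrier in electronic energy above the reactant at its lowest located minimum at ωB97M-V/def2-TZVP//B3LYP-D3(BJ)/def2-SVP in the gas phase by 2.1 kcal/mol, from 5.4 kcal/mol to 7.5 kcal/mol.

Now the transition states. The bond to ask about is C1-O7, the one that forms. How long is it in each member? In the optimised structures, C1-O7 at the transition state of the trifluoromethyl member, 1.98 Å, is shorter than that bond at the transition state of the propyl member, 2.03 Å. How far has it come? Here, by bond order is meant the Wiberg bond order in the IAO basis, at B3LYP-D3(BJ)/def2-SVP. For the two members, the share of its change in bond order that C1-O7 has made at the transition state of the propyl member, 34%, and that at the transition state of the trifluoromethyl member, 37%, are about the same. As for the position on the path, the transition state is early in both members.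

Where does each reaction end, once the ring is closed? For the two products, the reaction energy in electronic energy between the reactant and the product, each at its lowest located minimum at ωB97M-V/def2-TZVP//B3LYP-D3(BJ)/def2-SVP in the gas phase for the propyl member, -11.1 kcal/mol, is lower than that for the trifluoromethyl member, -6.3 kcal/mol.

Finally, for the method that produced the geometries, the barrier in electronic energy above the reactant at its lowest located minimum at B3LYP-D3(BJ)/def2-SVP in the gas phase for the propyl member, 7.1 kcal/mol, is lower than that for the trifluoromethyl member, 9.1 kcal/mol.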